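A para-methoxyphenyl group and one hydrogen sit on the carbon that carries the diazo unit, and a chlorine and one hydrogen sit on the two ends of a carbon-carbon triple bond: `COc1ccc([CH:7]=[N+:6]=[N-:3])cc1.Cl[C:5]#[CH:1]>>COc1ccc([C@@H:7]2[N:6]=[N:3][C:5](Cl)=[CH:1]2)cc1`. The step drawn here, read from left to right, is a 1,3-dipolar cycloaddition of a diazo compound to an alkyne.

What is each molecule? `COc1ccc([CH:7]=[N+:6]=[N-:3])cc1` is the diazo compound. Its reacting atoms are a chain of three, C7, N6 and N3, drawn with two double bonds, with a formal positive charge on N6 and a formal negative charge on N3. C7 bears the aryl ring and a hydrogen, and N3, at the other end of the chain, bears no further atom. `[CH:1]#[C:5]Cl` is chloroethyne: C5 bears the chlorine, C1 bears the hydrogen, and C1-C5 is the triple bond.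

Which atoms are joined? The two ends of the chain bond to the two ends of the triple bond. C7, the end with the aryl ring, bonds to C1, the end with the hydrogen. N3 bonds to C5, the end with the chlorine. C7-C1 forms and N3-C5 forms: two new bonds link the molecules.

What becomes of the bonds already there? C7-N6 drops to a single bond. C1-C5 drops to a double bond. The formal charges on N6 and N3 are absent from the drawn product. At the saddle point the reacting atoms C7, N6, N3, C5 and C1 form a ring of five atoms.

What is new in the product? `COc1ccc([C@H:7]2[CH:1]=[C:5](Cl)[N:3]=[N:6]2)cc1` holds a new five-membered ring of three carbons and two nitrogens. C7 now has four different neighbours, the aryl ring, a hydrogen, N6 and C1, and is drawn as a stereocentre, and C5 bears the chlorine and N3.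

On geometries from B3LYP-D3(BJ)/def2-SVP throughout: electronic energies in the gas phase, with barriers from the separated molecules. -6.0 kcal/mol: by so much this step's barrier moves from B3LYP/def2-SVP, 18.3 kcal/mol, to B3LYP-D3(BJ)/def2-SVP, 12.3 kcal/mol. Over 226 steps of the class, computed alike, that change has a median of -7.9 kcal/mol; its middle eight tenths run from -9.7 kcal/mol to -6.2 kcal/mol: this step lies over the upper end of that span. For a next step of this class computed alike: add the class's median to the barrier at B3LYP/def2-SVP and allow for 1.8 kcal/mol: so near the sum came to the barrier at B3LYP-D3(BJ)/def2-SVP in eight of ten or more of these steps. Tried on this step: 10.4 kcal/mol expected, 12.3 kcal/mol found at B3LYP-D3(BJ)/def2-SVP: off by 1.9 kcal/mol, outside the allowance.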